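Question: for the fragmentation `[H]/N=[C:4](\[N:2]=[N:1]\N)[CH:6](N)[CH3:7]>>N[CH:6]=[CH2:7].N=[C:4]=[N:2][NH:1]N`, how far does the computed barrier differ from one level of theory to another when the geometries are kept?

Start with the groups around the reacting atoms in `[H]/N=[C:4](\[N:2]=[N:1]\N)[CH:6](N)[CH3:7]`. C4 is an imine carbon: it bears an imino group, the azo nitrogen N2 and the carbon C6. N2 is doubly bonded to N1, and N1 bears a terminal amino group. C6 carries an amino group and the methyl carbon C7, and H7 is one of the hydrogens on C7. Counting along the chain from H7 through C7, C6, C4 and N2 to N1 gives six atoms, and at the saddle point the reacting atoms form a ring of six atoms.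

What has to happen is read off the products. N1-H7 forms. C7-H7 breaks, and C6-C4 breaks. C6-C7 rises to a double bond, which leaves the enamine `C=CN`. C4-N2 rises to a double bond and N2-N1 drops to a single bond, which leaves `N=[C:4]=[N:2][NH:1]N`, a cumulated system at C4 with a chain of three nitrogens starting at N2.

The saddle point and the minima on both sides of it were optimised at B3LYP-D3(BJ)/def2-SVP; every other level is a single point on those structures. On the convention for energies: unless something else is named, an energy here is an electronic energy at B3LYP-D3(BJ)/def2-SVP in the gas phase, and a barrier is counted from the minimum at the reactant end of the path.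

What does each of the other levels do to the barrier, and by how much? Take away the dispersion term and keep the basis set: going from B3LYP-D3(BJ)/def2-SVP to B3LYP/def2-SVP//B3LYP-D3(BJ)/def2-SVP, in electronic energy in the gas phase, moves the barrier, counted from the minimum at the reactant end of the path, by 0.7 kcal/mol, which counts as about the same. With the next level, going from B3LYP-D3(BJ)/def2-SVP to M06-2X/def2-TZVP//B3LYP-D3(BJ)/def2-SVP, in electronic energy in the gas phase, raises the barrier, counted from the minimum at the reactant end of the path, by 7.9 kcal/mol. For the third of them, going from B3LYP-D3(BJ)/def2-SVP to ωB97M-V/def2-TZVP//B3LYP-D3(BJ)/def2-SVP, in electronic energy in the gas phase, raises the barrier, counted from the minimum at the reactant end of the path, by 10.7 kcal/mol.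

How high, then, is the barrier itself at each level? In the same order of levels, with the saddle point and the minima on both sides kept as optimised at B3LYP-D3(BJ)/def2-SVP, the barrier in electronic energy above the minimum at the reactant end of the path in the gas phase comes to 57.7 kcal/mol at B3LYP-D3(BJ)/def2-SVP, 58.3 kcal/mol at B3LYP/def2-SVP, 65.6 kcal/mol at M06-2X/def2-TZVP and 68.4 kcal/mol at ωB97M-V/def2-TZVP.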